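`[BH3-:4][NH3+:6].c1ccc(/[CH:8]=[N:3]/c2ncco2)cc1>>[BH2:4][NH2:6].c1ccc([CH2:8][NH:3]c2ncco2)cc1`

`[BH3-:4][NH3+:6].c1ccc(/[CH:8]=[N:3]/c2ccco2)cc1>>[BH2:4][NH2:6].c1ccc([CH2:8][NH:3]c2ccco2)cc1`

As drawn, from left to right, either reaction is a transfer of two hydrogens from an amine borane to an imine.

One swap separates the two: the ring on N3. In the oxazol-2-yl member, drawn first, that ring is oxazol-2-yl; in the 2-furyl member, drawn second, it is 2-furyl. Both rings are five-membered, hold one ring oxygen, and are attached through the carbon next to that oxygen. That carbon's other ring neighbour is a nitrogen in the oxazol-2-yl ring and a carbon bearing a hydrogen in the 2-furyl ring. Everything else is shared. The ring sits directly on N3, an atom that takes on a new bond, and N3 in turn is bonded to C8.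

Now the partners. The amine borane has B4 bonded to N6, three hydrogens on each, a formal minus charge on B4 and a formal plus charge on N6. H4 is one of the hydrogens on B4, H6 one of those on N6. The imine has C8 double-bonded to N3; C8 also carries a phenyl ring and a hydrogen.

Bonds, the same for both members: H6-N3 forms and H4-C8 forms; H6-N6 breaks and B4-H4 breaks. C8-N3 drops to a single bond.

Products: the imine ends as a secondary amine, with C8 a methylene carrying the phenyl ring, and N3 holding the former H6, C8 and its unchanged ring. The amine borane ends as a neutral molecule, B4 and N6 still bonded, two hydrogens on each.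

Either member's barrier starts from the separated molecules; the barriers are given in electronic energy, in the gas phase; both levels use one set of geometries, optimised at B3LYP-D3(BJ)/def2-SVP; no lower barrier is named where the two lie within 1.0 kcal/mol.

At B3LYP-D3(BJ)/def2-SVP, the oxazol-2-yl member has a barrier of 3.3 kcal/mol and the 2-furyl member one of 7.8 kcal/mol; between the two lies a gap of 4.5 kcal/mol, the oxazol-2-yl member being the lower.

The oxazol-2-yl member comes to a barrier of 8.6 kcal/mol at ωB97M-V/def2-TZVP, the 2-furyl member to one of 12.4 kcal/mol: the two lie 3.8 kcal/mol apart, and the oxazol-2-yl member has the lower barrier.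

The change from B3LYP-D3(BJ)/def2-SVP to ωB97M-V/def2-TZVP moves the oxazol-2-yl member's barrier by +5.3 kcal/mol and the 2-furyl member's by +4.6 kcal/mol: the gap (the 2-furyl member's barrier less the oxazol-2-yl member's) goes from +4.5 kcal/mol to +3.8 kcal/mol and so moves by 0.7 kcal/mol.

Among 77 counted pairs that 79 reactions of the class form, the same change of level moves a barrier by 7.5 kcal/mol in the median and a pair's gap by 0.5 kcal/mol, sizes without sign; eight of ten gaps move by 1.2 kcal/mol or less; the order that is called at B3LYP-D3(BJ)/def2-SVP, in 45 pairs, stands at ωB97M-V/def2-TZVP in 35, is turned round in none and is too close to call in 10; the count takes in this pair too.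

With a further pair of the class in view, the gap at ωB97M-V/def2-TZVP is usually found within 1.2 kcal/mol of the gap at B3LYP-D3(BJ)/def2-SVP; a barrier by itself moves by 7.5 kcal/mol in the median, at least twice as far as a gap (0.5 kcal/mol); how true either level is lies outside these numbers.

This pair's gap moves by 0.7 kcal/mol, within the allowance of 1.2 kcal/mol; and the order stands: the lower barrier is the oxazol-2-yl member's at B3LYP-D3(BJ)/def2-SVP and at ωB97M-V/def2-TZVP.

How often such an estimate holds was counted on some computed cases of the class; for further cases it may hold less often.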